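Look at the drawing first: `N#Cc1ccc([C:8](/[CH:6]=[CH:9]\[CH:4]=[CH2:3])=[CH:2]/[CH:5]=[CH2:11])cc1>>N#Cc1ccc([C:8]2=[CH:6]/[CH:9]=[CH:4]\[CH2:3][CH2:11]/[CH:5]=[CH:2]\2)cc1`. The open chain runs C3, C4, C9, C6, C8, C2, C5, C11, with four double bonds in alternation. C3 and C11, the two chain ends, are plain methylene ends and carry hydrogens and nothing else. The one substituent on the chain is a benzene ring on C8, and that ring has a cyano group para to the chain. C8 lies three bonds from C11 and four bonds from C3, so the ring is not attached to either carbon at the chain ends. Going from left to right, C3-C11 forms. C3-C4, C9-C6, C8-C2 and C5-C11 each drop to a single bond, while C4-C9, C6-C8 and C2-C5 each rise to a double bond. The product is a ring of eight carbons with the benzene ring still attached.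

The step drawn here, read from left to right, is an 8 pi electrocyclic ring closure of an octatetraene. The barrier is counted from the lowest conformer of the tetraene; the reactant end of the computed path is a coiled form of the chain that lies above that conformer, so a height counted from that end is smaller and is not the barrier of the reaction.

What figure goes in the notebook as the barrier of this step? Which starting point is it counted from, which method gives it, and which surroundings does it belong to? How far does the figure move when the method or the medium is changed?

Let us fix the ground rules: here the level is ωB97M-V/def2-TZVP//B3LYP-D3(BJ)/def2-SVP in the gas phase, energies are told in electronic energy and a barrier is measured from the reactant at its lowest located minimum, save where something else is named. The calculation puts the step at a 16.6 kcal/mol barrier in electronic energy above the reactant at its lowest located minimum at ωB97M-V/def2-TZVP//B3LYP-D3(BJ)/def2-SVP in the gas phase.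

Now keep the structures and change the method. On the geometries optimised at B3LYP-D3(BJ)/def2-SVP, the saddle point's and those of the minima on both sides, the barrier in electronic energy above the reactant at its lowest located minimum in the gas phase comes to 12.5 kcal/mol at B3LYP-D3(BJ)/def2-SVP, 15.8 kcal/mol at M06-2X/def2-TZVP, 14.8 kcal/mol at ωB97X-D/def2-SVP and 16.6 kcal/mol at ωB97M-V/def2-TZVP. The method that produced the structures makes a handy yardstick for the others. With B3LYP-D3(BJ)/def2-SVP as the reference, M06-2X/def2-TZVP//B3LYP-D3(BJ)/def2-SVP gives a barrier, counted from the reactant at its lowest located minimum, that is 3.3 kcal/mol higher, in electronic energy in the gas phase. Likewise, with B3LYP-D3(BJ)/def2-SVP as the reference, ωB97X-D/def2-SVP//B3LYP-D3(BJ)/def2-SVP gives a barrier, counted from the reactant at its lowest located minimum, that is 2.3 kcal/mol higher, in electronic energy in the gas phase.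

Two solvents, each treated with two continuum models, are the last thing varied. The barrier, counted from the reactant at its lowest located minimum, moves by 0.5 kcal/mol on the way from the gas phase into a conductor-like polarizable continuum model of acetonitrile, at B3LYP-D3(BJ)/def2-SVP, in electronic energy: the two values count as about the same. With the second model for that solvent, the barrier, counted from the reactant at its lowest located minimum, moves by 0.2 kcal/mol on the way from the gas phase into the SMD (solvation model based on density) continuum model of acetonitrile, at B3LYP-D3(BJ)/def2-SVP, in electronic energy: the two values count as about the same. For the other solvent, the barrier, counted from the reactant at its lowest located minimum, moves by 0.3 kcal/mol on the way from the gas phase into a conductor-like polarizable continuum model of toluene, at B3LYP-D3(BJ)/def2-SVP, in electronic energy: the two values count as about the same. With its second model, the barrier, counted from the reactant at its lowest located minimum, moves by 0.5 kcal/mol on the way from the gas phase into the SMD (solvation model based on density) continuum model of toluene, at B3LYP-D3(BJ)/def2-SVP, in electronic energy: the two values count as about the same.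

That leaves the question of where the step leads. The step has a reaction energy of -23.4 kcal/mol in electronic energy between the minima at the two ends of the path at B3LYP-D3(BJ)/def2-SVP in the gas phase. The same step shows a reaction energy of -25.1 kcal/mol in electronic energy between the minima at the two ends of the path at ωB97M-V/def2-TZVP//B3LYP-D3(BJ)/def2-SVP in the gas phase.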